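The forecaster's first thought went to the furan in this step: `CC1(C)C=Cc2c(ccc(c2O1)C(=O)/[CH:7]=[CH:6]/c1ccc2c(n1)cccc2)OC.[cH:8]1[cH:2][cH:9]o[cH:3]1>>O(C)c1c2c(c(cc1)C(=O)[C@@H:7]1[C@H:6]([C@H:9]3[CH:2]=[CH:8][C@@H:3]1O3)c1nc3c(cccc3)cc1)OC(C)(C)C=C2`. The drawing shows a Diels-Alder reaction. As drawn, C6-C9 and C7-C3 form, C7-C6 falls to a single bond, and C2-C8 becomes a double bond. In the product, an oxygen bridges C9 and C3.

The forecaster saw the drawings, the changing bonds, the method and what was asked, and no number. The forecaster reasoned that furan would be a poor diene because the reaction would give up the stabilisation of its ring. The forecaster thought the aryl ketone would activate the alkene only moderately, since the electron-rich ring on the carbonyl would weaken its pull. It thought the quinoline ring at C6 would add some further pull. The forecaster argued that the two alkene carbons would lose conjugation on pyramidalising. It expected these costs to make the barrier harder to climb. It reasoned that attraction between the furan and the large ring surfaces would repay part of the cost in the gas phase. The forecaster concluded with one figure for the barrier.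

The forecaster reasoned that the carbonyl group would make C6 the main electrophilic site, so that C9 of the furan should bond to it first. It thought the quinoline ring would polarise the alkene the opposite way, but it expected that weaker effect only to reduce the difference. The forecaster expected C6-C9 to be the shorter forming bond at the transition state, and it expected C7-C3 to be clearly longer.

The computed step comes next. The source of the geometries and energies is OrbMol v2 (a neural network potential). The potential was fitted to ωB97M-V with def2-TZVPD. A small network taught on like steps at the potential's target DFT level corrected geometries and energies alike. Gas-phase electronic energy is meant, counted from the isolated molecules.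

For this step the computation finds a barrier of 16.6 kcal/mol. The blind forecast of 17.0 kcal/mol for the barrier turned out 0.4 kcal/mol too high. The step as a whole has a reaction energy of -12.7 kcal/mol between the separate, relaxed molecules of the two sides. One starting conformer lies behind the barrier.

Now the bonding in the saddle point. Bond orders (Wiberg) and charges are those of GFN2-xTB. The new bonds appear there as C6-C9 with a bond order of 0.36 at the transition state and C7-C3 with a bond order of 0.36. The former alkene bond shows C7-C6 with a bond order of 1.38. Within the former furan ring, the computation finds C9-C2 with a bond order of 1.29, C2-C8 with a bond order of 1.56 and C8-C3 with a bond order of 1.29.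

The optimised adduct has a C6-C9 length of 1.57 Å at the product end and C7-C3 at 1.57 Å in the path's last minimum.

Turning to the lengths in the saddle point, the optimised structure shows C6-C9 of length 2.11 Å in the transition state. The guess of 2.08 Å for C6-C9 lay 0.03 Å too short. The other new bond stands at C7-C3 at 2.10 Å at the saddle point. The forecast of 2.45 Å for C7-C3 proved 0.35 Å too long. The carbonyl group on the alkene lies away from the diene (exo), and the other approach is not told here.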